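At the reactant end of the path stand two molecules, each with its bonds as drawn on the left of this scheme: `CC(=O)/[CH:8]=[N+:4](/C)[O-:9].C[C:1]#[C:7]c1ncco1>>CC(=O)[C@@H:8]1[N:4](C)[O:9][C:1](C)=[C:7]1c1ncco1`. As drawn, from left to right, this step is a 1,3-dipolar cycloaddition of a nitrone to an alkyne.

In the nitrone, C8 is joined by a double bond to N4, and N4 carries a methyl group and O9. N4 bears a formal positive charge and O9 a formal negative charge. C8 also carries a hydrogen and a carbonyl group, and that carbonyl group in turn carries a methyl group. In the alkyne, C1 and C7 are joined by a triple bond. C1 carries a methyl group, and C7 carries a five-membered ring of one oxygen, one nitrogen and three carbons, attached through the carbon that stands between the oxygen and the nitrogen.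

Reading across the scheme, two bonds form: C8-C7 and O9-C1. C8-N4 drops to a single bond. C7-C1 is a triple bond on the left and a double bond on the right. N4 and O9 stay bonded to each other, and the product holds a new five-membered ring of C8, N4, O9, C1 and C7, with no formal charge on N4 or O9. The carbonyl group stays on C8, the methyl group on C1, and the ring of the alkyne on C7.

What the drawing leaves open is the run of the energy between these two ends, and the place of the transition state on it. In what comes, unless the sentence names something else, read every energy as electronic energy at B3LYP-D3(BJ)/def2-SVP in the gas phase and every barrier as measured from the complex of the two partners. For the changing bonds, the bond orders are of Wiberg's kind, in the IAO basis.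

The atoms to look at are C8 and C7, and O9 and C1. 2% of the way along the stretch of the path in which the bonds change, the electronic energy at B3LYP-D3(BJ)/def2-SVP in the gas phase lies 9.9 kcal/mol above the complex of the two partners; C8-C7 measures 2.67 Å (bond order 0.05), O9-C1 measures 2.50 Å (0.06).

Where on the path does the transition state lie? 38% of the stretch of the path in which the bonds change lies before the transition state.

How high is the barrier? The calculation gives a 17.9 kcal/mol barrier in electronic energy above the complex of the two partners at B3LYP-D3(BJ)/def2-SVP in the gas phase. Beside it stands an 18.2 kcal/mol barrier in electronic energy above the complex of the two partners at ωB97M-V/def2-TZVP//B3LYP-D3(BJ)/def2-SVP in the gas phase.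

How far have the forming bonds C8-C7 and O9-C1 come at the transition state? At the transition state the two forming bonds stand, on average, at 31% of their change in bond order; under 40% counts as early and over 60% as late, so it is early; the per cent of the stretch measures something else, the place on the way.

At the transition state the reacting atoms form a ring of five atoms, and the non-reacting carbonyl group on C8 is s-trans, with its oxygen on the side of its bond to C8 away from the double bond C8-N4. Along the path the bonds change in one stage.

Then the bonds to look at are again C8-C7 and O9-C1. 75% of the way along the stretch of the path in which the bonds change, the electronic energy at B3LYP-D3(BJ)/def2-SVP in the gas phase lies 11.6 kcal/mol below the complex of the two partners; C8-C7 measures 1.69 Å (bond order 0.85), O9-C1 measures 1.58 Å (0.87). The path goes on beyond the point at 75% of that stretch: the energy there is still 29.2 kcal/mol above the minimum at the product end of the path. The step as a whole comes to a -40.8 kcal/mol reaction energy in electronic energy between the minima at the two ends of the path at B3LYP-D3(BJ)/def2-SVP in the gas phase.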